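I start from the drawing. The reaction is `O/[CH:6]=[CH:9]\[CH3:4].CC1(N)[N:5]=[CH:2]1>>CC1(N)[NH:5][CH:2]1[CH:6](O)[CH:9]=[CH2:4]`. On the left, C6 carries the hydroxyl group and is doubly bonded to C9. C9 carries C4, a methyl carbon, and H4 is one of the hydrogens on C4. That is the first molecule. The second molecule holds a three-membered ring. Its atoms are C2, N5 and a third carbon. That third carbon carries a methyl group and an amino group. It is bonded to both C2 and N5. C2 and N5 are doubly bonded to each other. C2 carries one hydrogen, and N5 carries none.

Now the right side. C6 keeps its hydroxyl group and is now bonded to C2. C9 and C4 are doubly bonded at the end of the chain. N5 carries the former H4. The three-membered ring is still there.

So I can write the list of bonds. C2-C6 forms. N5-H4 forms. C4-H4 breaks. C6-C9 drops to a single bond. C4-C9 rises to a double bond. C2-N5 drops to a single bond. That makes two bonds formed and one broken, with three more changing order. H4 travels from C4 to N5. At the transition state the reacting atoms form a ring of six atoms.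

What should the path look like? The forecaster reasoned that this was an ene reaction. It expected the enol to supply the ene unit and the carbon-nitrogen double bond of the small ring to act as the enophile. The forecaster reasoned that a carbon-hydrogen bond would have to be broken and would carry the main cost of the barrier. The forecaster expected C2-C6 to form first. It reasoned that this bond would build up charge. That charge should make N5 basic enough to pull H4 off C4. The forecaster expected a single transition state on a path in two stages. The hydrogen transfer would complete in a later phase. The forecaster guessed that the transition state would lie roughly midway.

I leave the expectations here and turn to the calculation. First my conventions. Energies are given in electronic energy at B3LYP-D3(BJ)/def2-SVP in the gas phase, unless something else is named, and a barrier is counted from the complex of the two partners. By bond order is meant the Wiberg bond order in the IAO basis, by charge the IAO charge.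

I follow three bonds: the new bond C2-C6 and the two bonds to H4. Where do these atoms stand at the first point I pick? At 1% of the stretch of the path in which the bonds change the electronic energy at B3LYP-D3(BJ)/def2-SVP in the gas phase is 11.3 kcal/mol above the complex of the two partners, with C2-C6 at 2.62 Å (bond order 0.05), N5-H4 at 2.06 Å (0.04), C4-H4 at 1.11 Å (0.90).

I go on to the top of the climb. Where does the transition state lie? The transition state lies at 54% of the stretch of the path in which the bonds change. The blind forecast that the transition state would be central holds: judged by how far the bond changes have come, the transition state is central.

Now the same three bonds at that point. At 54% of the stretch of the path in which the bonds change the electronic energy at B3LYP-D3(BJ)/def2-SVP in the gas phase is 31.2 kcal/mol above the complex of the two partners, with C2-C6 at 2.09 Å (bond order 0.43), N5-H4 at 1.38 Å (0.41), C4-H4 at 1.33 Å (0.49). The point at 54% of that stretch is not the path's end: its energy stands 50.0 kcal/mol above the minimum at the product end of the path. The whole step has a -18.8 kcal/mol reaction energy in electronic energy between the minima at the two ends of the path at B3LYP-D3(BJ)/def2-SVP in the gas phase.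

How high is the barrier, then? The step carries a barrier in electronic energy above the complex of the two partners at B3LYP-D3(BJ)/def2-SVP in the gas phase that comes to 31.2 kcal/mol. Beside it stands a barrier in electronic energy above the complex of the two partners at ωB97M-V/def2-TZVP//B3LYP-D3(BJ)/def2-SVP in the gas phase that comes to 37.3 kcal/mol. On the height of the climb, the blind forecast of 30.0 kcal/mol for the barrier in electronic energy above the complex of the two partners at B3LYP-D3(BJ)/def2-SVP in the gas phase lies 1.2 kcal/mol under the calculated value and counts as a hit.

Do the bonds change together or one after the other? I check each bond in turn. C2-C6 reaches half of its change at 57% of the stretch of the path in which the bonds change, and N5-H4 reaches half of its change at 56% of that stretch. For the bond that breaks, C4-H4 reaches half of its change at 55% of that stretch. Now I set the two bonds being made against each other. N5-H4 and C2-C6 are about equally far along at the transition state. The sequence of the carbon-carbon and carbon-hydrogen changes: the blind forecast that C2-C6 would change before C4-H4 along the path stays open: the calculation does not settle it. One thing remains, the shape of the path. The forecast that the path would run in two stages does not hold: along the path the bonds change in one stage.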